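`C/[N+:4]([CH2-:2])=[CH:3]\C#N.FC(F)(F)[C:5]#[CH:8]`

The azomethine ylide `[CH2-:2]/[N+:4](C)=[CH:3]/C#N` has two carbon ends around N4, which bears a methyl group: C2 is a methylene end, and C3 carries the cyano group and one hydrogen. The other reactant is a terminal alkyne, with hydrogen on C8 and the varied group on C5. In one member that group is trifluoromethyl, as in `[CH:8]#[C:5]C(F)(F)F`; in the other it is tert-butyl, as in `[CH:8]#[C:5]C(C)(C)C`. C3-C8 and C2-C5 form in the same step, N4-C3 drops from a double to a single bond, and C8-C5 goes from the triple bond of the alkyne to the double bond of the new ring. The change sits directly on C5, an atom that gains a bond.

From the structures alone, the forecaster reasoned that the barrier would depend chiefly on how low the empty orbital of the alkyne lies. A trifluoromethyl group should pull electron density from the triple bond and should lower that orbital. A tert-butyl group should leave the alkyne electron-rich, and it should also press on the ylide as C5 approaches C2. The forecaster expected both effects to point the same way. The forecaster expected the trifluoromethyl member to have the lower barrier by a clear gap.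

The level is ωB97M-V/def2-TZVP//B3LYP-D3(BJ)/def2-SVP in the gas phase and the energies are given in electronic energy, unless something else is named; a barrier is counted from the separated molecules. On the direction of the effect, the blind forecast that the trifluoromethyl member would have the lower barrier holds: the barrier in electronic energy above the separated molecules at ωB97M-V/def2-TZVP//B3LYP-D3(BJ)/def2-SVP in the gas phase for the tert-butyl member, 3.7 kcal/mol, is higher than that for the trifluoromethyl member, -3.3 kcal/mol. The blind forecast of 6.0 kcal/mol for the gap by which the trifluoromethyl member would lie below the other, both barriers taken in electronic energy above the separated molecules at ωB97M-V/def2-TZVP//B3LYP-D3(BJ)/def2-SVP in the gas phase, came out 1.0 kcal/mol too small, which counts as a hit. Between the two members, the barrier in electronic energy above the separated molecules at ωB97M-V/def2-TZVP//B3LYP-D3(BJ)/def2-SVP in the gas phase of the tert-butyl member lies 7.0 kcal/mol above that of the trifluoromethyl member.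

The two transition states are the next place to look. The bond orders are of Wiberg's kind, in the IAO basis, at B3LYP-D3(BJ)/def2-SVP. The varied group stands on C5. The bond to ask about next is C2-C5, the one that closes onto that atom. C2-C5 at the transition state of the trifluoromethyl member, 2.47 Å, is longer than that bond at the transition state of the tert-butyl member, 2.43 Å. At the other end of the alkyne, C8 bears only hydrogen, and C3-C8 is the bond that joins it to the cyano-bearing carbon. C3-C8 at the transition state of the tert-butyl member, 2.44 Å, is shorter than that bond at the transition state of the trifluoromethyl member, 2.53 Å. Within each member the two distances can then be set against each other. C2-C5 at the transition state of the trifluoromethyl member, 2.47 Å, is shorter than C3-C8, 2.53 Å, and at the transition state of the trifluoromethyl member, C3-C8 and C2-C5 are about equally far along. C3-C8 at the transition state of the tert-butyl member, 2.44 Å, and C2-C5, 2.43 Å, are about the same, and C2-C5 and C3-C8 are about equally far along at the transition state of the tert-butyl member. Beyond the single bonds, the question is how evenly the two new bonds grow and how much of the way they have come. The two members are about the same in the mean share of their change in bond order that the two forming bonds have made and the synchronicity, all at the transition state, and the transition state is early in both members.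

The step ends at a ring product in each member, `C[N:4]1[CH2:2][C:5](C(F)(F)F)=[CH:8][C@H:3]1C#N` and `C[N:4]1[CH2:2][C:5](C(C)(C)C)=[CH:8][C@@H:3]1C#N`. The reaction energy in electronic energy between the separate, relaxed molecules of the two sides at ωB97M-V/def2-TZVP//B3LYP-D3(BJ)/def2-SVP in the gas phase for the tert-butyl member, -77.5 kcal/mol, is higher than that for the trifluoromethyl member, -83.9 kcal/mol. A second set of barriers comes from the method used for the geometries. The barrier in electronic energy above the separated molecules at B3LYP-D3(BJ)/def2-SVP in the gas phase for the trifluoromethyl member, -5.8 kcal/mol, is lower than that for the tert-butyl member, 1.4 kcal/mol. Does the barrier go along with a distance at the transition state in this pair? In this pair the lower barrier in electronic energy above the separated molecules at ωB97M-V/def2-TZVP//B3LYP-D3(BJ)/def2-SVP in the gas phase goes with the longer C3-C8 distance at the transition state.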